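`O=C1CC[N+:3](=[CH2:8])[N-:2]1.N#Cc1cccc([C:1]#[CH:4])c1`

Let me look at what is drawn. In the five-membered ring, N2 stands next to the ring carbonyl and bears the negative charge. N3 bears the positive charge and is double-bonded to the methylene carbon C8. On the other molecule, C1 carries an aryl ring with a cyano group in the meta position. C4 carries a hydrogen.

Now I write the step out: `O=C1CC[N+:3](=[CH2:8])[N-:2]1.N#Cc1cccc([C:1]#[CH:4])c1>>N#Cc1cccc([C:1]2=[CH:4][CH2:8][N:3]3CCC(=O)[N:2]32)c1`.

The step drawn here, read from left to right, is a 1,3-dipolar cycloaddition of an azomethine imine to an alkyne.

I read the changes off the drawing. Two bonds form: C8-C4 and N2-C1. C8-N3 drops to a single bond. C4-C1 is drawn triple on the left and double on the right. The product holds two fused five-membered rings.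

What height and what depth would one expect from these structures? The forecaster reasoned that the charge on N2 was spread into the carbonyl. It reasoned that this charge would have to localise in part on the way up, and that this would cost energy. It argued that the cyano group would pull the alkyne orbitals slightly down, and that the barrier should be a little lower for it. The forecaster reasoned that a pi bond of the alkyne and the weak pi system of the dipole would give way to two strong sigma bonds. The aryl-conjugated alkene would remain, and the step should be strongly exothermic.

Now I need a number. Here the level is ωB97M-V/def2-TZVP//B3LYP-D3(BJ)/def2-SVP in the gas phase, energies are told in electronic energy and a barrier is measured from the separated molecules, save where something else is named. The calculation gives a 7.8 kcal/mol barrier at ωB97M-V/def2-TZVP//B3LYP-D3(BJ)/def2-SVP in the gas phase, in electronic energy, above the separated molecules. The blind forecast of 16.0 kcal/mol for the barrier in electronic energy above the separated molecules at ωB97M-V/def2-TZVP//B3LYP-D3(BJ)/def2-SVP in the gas phase turned out 8.2 kcal/mol too high.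

Next I ask where the count starts. The reactant end of the path is a minimum of its own, the complex of the two partners. From that minimum I get a 16.5 kcal/mol barrier at ωB97M-V/def2-TZVP//B3LYP-D3(BJ)/def2-SVP in the gas phase, in electronic energy, above the complex of the two partners. Counted from the complex of the two partners the barrier in electronic energy at B3LYP-D3(BJ)/def2-SVP in the gas phase is 10.4 kcal/mol higher than counted from the separated molecules. The depth of the complex is no sharp number here: in a double-zeta basis close partners borrow each other's basis functions, and that lowers both the complex and the transition state by a few kcal/mol against the separated molecules.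

I keep the geometries and change the method. The barrier in electronic energy above the separated molecules in the gas phase, always with the saddle point and the minima on both sides as optimised at B3LYP-D3(BJ)/def2-SVP, comes to 2.0 kcal/mol at B3LYP-D3(BJ)/def2-SVP, 6.8 kcal/mol at M06-2X/6-311+G(d,p), 5.0 kcal/mol at M06-2X/6-31G(d), 7.4 kcal/mol at ωB97X-D/6-311+G(d,p) and 7.8 kcal/mol at ωB97M-V/def2-TZVP. I take the shifts one at a time, each against the method of the geometry. In electronic energy in the gas phase, the change from B3LYP-D3(BJ)/def2-SVP to M06-2X/6-31G(d)//B3LYP-D3(BJ)/def2-SVP raises the barrier, counted from the separated molecules, by 3.0 kcal/mol. I move on to the wider basis. In electronic energy in the gas phase, the change from B3LYP-D3(BJ)/def2-SVP to M06-2X/6-311+G(d,p)//B3LYP-D3(BJ)/def2-SVP raises the barrier, counted from the separated molecules, by 4.8 kcal/mol. One functional remains. In electronic energy in the gas phase, the change from B3LYP-D3(BJ)/def2-SVP to ωB97X-D/6-311+G(d,p)//B3LYP-D3(BJ)/def2-SVP raises the barrier, counted from the separated molecules, by 5.4 kcal/mol.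

I add a continuum around the molecules as the final change. Going from the gas phase to a conductor-like polarizable continuum model of toluene at B3LYP-D3(BJ)/def2-SVP, in electronic energy, raises the barrier, counted from the separated molecules, by 2.4 kcal/mol, and going from the gas phase to the SMD (solvation model based on density) continuum model of toluene at B3LYP-D3(BJ)/def2-SVP, in electronic energy, raises the barrier, counted from the separated molecules, by 2.1 kcal/mol. I turn to the second medium. Going from the gas phase to a conductor-like polarizable continuum model of acetonitrile at B3LYP-D3(BJ)/def2-SVP, in electronic energy, raises the barrier, counted from the separated molecules, by 4.5 kcal/mol, and going from the gas phase to the SMD (solvation model based on density) continuum model of acetonitrile at B3LYP-D3(BJ)/def2-SVP, in electronic energy, raises the barrier, counted from the separated molecules, by 3.9 kcal/mol.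

Where does the step lead? I start with a reaction energy of -50.3 kcal/mol at B3LYP-D3(BJ)/def2-SVP in the gas phase, in electronic energy, between the minima at the two ends of the path. I go on to a reaction energy of -50.2 kcal/mol at ωB97M-V/def2-TZVP//B3LYP-D3(BJ)/def2-SVP in the gas phase, in electronic energy, between the minima at the two ends of the path. I finish with a reaction energy of -58.9 kcal/mol at ωB97M-V/def2-TZVP//B3LYP-D3(BJ)/def2-SVP in the gas phase, in electronic energy, between the separate, relaxed molecules of the two sides. On the depth of the step, the blind forecast of -48.0 kcal/mol for the reaction energy in electronic energy between the separate, relaxed molecules of the two sides at ωB97M-V/def2-TZVP//B3LYP-D3(BJ)/def2-SVP in the gas phase turned out 10.9 kcal/mol too high.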